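`c1ccc([C:4]#[N+:7][S-:8])cc1.C[Se][CH:5]=[CH2:3]`

Look at the bonds that have to be made, C4-C5 and S8-C3, in the reaction `c1ccc([C:4]#[N+:7][S-:8])cc1.C[Se][CH:5]=[CH2:3]>>C[Se][C@H:5]1[C:4](c2ccccc2)=[N:7][S:8][CH2:3]1`. What has to be broken? As drawn, no bond goes altogether. C5-C3 drops to a single bond, and C4-N7 drops to a double bond. Read the left side with me: the nitrile carbon C4 carries the phenyl ring, N7 has a formal plus charge, S8 has a formal minus charge, and the other molecule has selenium on C5, with C3 as its methylene end. Now read the right side: C5, C4, N7, S8 and C3 make a five-membered ring, with the phenyl ring on C4 and the methylseleno group on C5.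

The step drawn here, read from left to right, is a 1,3-dipolar cycloaddition of a nitrile sulfide to an alkene.

Where was the saddle point found? It and the minima on both sides were optimised at B3LYP-D3(BJ)/def2-SVP in the gas phase, and every other level you meet here is a single point on those geometries. Two questions are open for you: how high is the barrier at each level, and how far do the numbers differ from one level to the next?

Begin with the geometry's own level. Energies are given in electronic energy at B3LYP-D3(BJ)/def2-SVP in the gas phase and a barrier is counted from the separated molecules, unless something else is named. For the saddle point, the calculation gives a 4.7 kcal/mol barrier above the separated molecules, in electronic energy at B3LYP-D3(BJ)/def2-SVP in the gas phase. The whole step comes out with a reaction energy of -46.1 kcal/mol between the separate, relaxed molecules of the two sides, in electronic energy at B3LYP-D3(BJ)/def2-SVP in the gas phase.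

Now change the basis set. What do you get at B3LYP-D3(BJ)/6-31G(d)? The saddle point stands at a 4.6 kcal/mol barrier above the separated molecules, in electronic energy at B3LYP-D3(BJ)/6-31G(d)//B3LYP-D3(BJ)/def2-SVP in the gas phase. For the whole step, you read a reaction energy of -47.2 kcal/mol between the separate, relaxed molecules of the two sides, in electronic energy at B3LYP-D3(BJ)/6-31G(d)//B3LYP-D3(BJ)/def2-SVP in the gas phase. And the shift? Going from B3LYP-D3(BJ)/def2-SVP to B3LYP-D3(BJ)/6-31G(d)//B3LYP-D3(BJ)/def2-SVP, in electronic energy in the gas phase, moves the barrier, counted from the separated molecules, by 0.1 kcal/mol: the two values count as about the same.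

Next, keep the basis set of the geometry's level and change the functional: what does ωB97X-D/def2-SVP say? Here the saddle point stands at a 9.1 kcal/mol barrier above the separated molecules, in electronic energy at ωB97X-D/def2-SVP//B3LYP-D3(BJ)/def2-SVP in the gas phase. The whole step comes out with a reaction energy of -51.5 kcal/mol between the separate, relaxed molecules of the two sides, in electronic energy at ωB97X-D/def2-SVP//B3LYP-D3(BJ)/def2-SVP in the gas phase. And the shift this time? Going from B3LYP-D3(BJ)/def2-SVP to ωB97X-D/def2-SVP//B3LYP-D3(BJ)/def2-SVP, in electronic energy in the gas phase, raises the barrier, counted from the separated molecules, by 4.4 kcal/mol.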